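Which bonds have to be made and which lose order in the step `COC(=O)[CH:2]=[N+:5]=[N-:6].CN(C)[C:8]#[N:3]>>COC(=O)[C@H:2]1[N:5]=[N:6][N:3]=[C:8]1N(C)C`, and what does the calculation give for its barrier? As drawn, from left to right, this step is a 1,3-dipolar cycloaddition of a diazo compound to a nitrile. Two bonds have to be made, C2-C8 and N6-N3, and no bond breaks outright. C2-N5 drops to a single bond, and C8-N3, a triple bond in the reactant, drops to a double bond. N5 and N6 are drawn doubly bonded on both sides of the arrow. The diazo compound is methyl diazoacetate, `COC(=O)[CH:2]=[N+:5]=[N-:6]`. Its reacting unit is a chain of three atoms: C2, the carbon, carries one hydrogen and the ester group, whose carbonyl carbon is bonded directly to C2; N5, the middle nitrogen, carries the formal positive charge; N6, the terminal nitrogen, carries the formal negative charge and has no other substituent. The nitrile is dimethylcyanamide, `CN(C)[C:8]#[N:3]`. It offers two reacting atoms: C8, which carries the dimethylamino group through that group's nitrogen, and N3, the terminal nitrogen of the cyano group, which carries nothing else. C2 meets C8 and N6 meets N3, so each end of the chain is joined to one end of the cyano group. The product, `COC(=O)[C@H:2]1[N:5]=[N:6][N:3]=[C:8]1N(C)C`, is a neutral five-membered ring of two carbons and three nitrogens in the sequence C2, N5, N6, N3, C8. C2 is now a stereocentre with its hydrogen and ester group, C8 keeps the dimethylamino group beside its double bond to N3, and the formal charges of the diazo unit are gone. Barriers from the separated molecules, in electronic energy, in the gas phase, on geometries optimised at B3LYP-D3(BJ)/def2-SVP. -7.2 kcal/mol: by so much this step's barrier moves from B3LYP/def2-SVP, 27.9 kcal/mol, to B3LYP-D3(BJ)/def2-SVP, 20.7 kcal/mol. In its class, 44 steps computed alike, the same change comes to -6.6 kcal/mol in the median and to between -8.7 kcal/mol and -5.2 kcal/mol in eight of ten: this step lies inside that span. Add the class's median to a barrier at B3LYP/def2-SVP: in eight of ten or more of these steps the sum lay within 2.1 kcal/mol of the barrier at B3LYP-D3(BJ)/def2-SVP; on a next step of the class allow for as much. For this step the sum is 21.3 kcal/mol and the barrier at B3LYP-D3(BJ)/def2-SVP 20.7 kcal/mol: 0.6 kcal/mol apart, within the allowance; with nothing added the two barriers lie 7.2 kcal/mol apart; this step is one of the 44 steps counted.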